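In `C/[N+:9]([CH2-:6])=[CH:4]/C#N` the positively charged N9 bears a methyl group and stands between two carbons: the methylene end C6, drawn with the negative charge, and C4, which carries a cyano group. In `CN(C)C(=O)[CH:3]=[CH2:8]` the double bond C3-C8 has the dimethylamide group on C3, while C8 is an unsubstituted methylene end.

Which bonds must change to reach `CN(C)C(=O)[C@H:3]1[C@H:4](C#N)[N:9](C)[CH2:6][CH2:8]1`? C4-C3 forms and C6-C8 forms, and C3-C8 and C4-N9 each drop to a single bond. The product is a five-membered ring, with the cyano group and the dimethylamide group on neighbouring ring carbons. The transition state located for this step is the endo one, with the amide carbonyl group s-cis to the double bond C3-C8.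

How high is the barrier of this step? The question needs a convention, which is stated once: energies are given in electronic energy at ωB97M-V/def2-TZVP//B3LYP-D3(BJ)/def2-SVP in the gas phase, unless something else is named, and a barrier is counted from the separated molecules. For the endo saddle point the calculation gives a barrier in electronic energy above the separated molecules at ωB97M-V/def2-TZVP//B3LYP-D3(BJ)/def2-SVP in the gas phase that comes to -6.4 kcal/mol.

What does the same saddle point give when the count starts elsewhere, at the point where the two molecules already lie side by side? Two molecules that meet offer a second place from which to count. The step then has a barrier in electronic energy above the complex of the two partners at ωB97M-V/def2-TZVP//B3LYP-D3(BJ)/def2-SVP in the gas phase that comes to 5.3 kcal/mol.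

How far apart do the two zeros lie at the level of the geometry itself? There, counted from the complex of the two partners the barrier in electronic energy at B3LYP-D3(BJ)/def2-SVP in the gas phase is 14.6 kcal/mol higher than counted from the separated molecules. One caution: in a basis of this size each partner borrows the other's basis functions once the two are close, which lowers the complex and the transition state by a few kcal/mol against the separated molecules (basis-set superposition).

What do other levels make of the same geometries? Set side by side, the barrier in electronic energy above the separated molecules in the gas phase, always with the saddle point and the minima on both sides as optimised at B3LYP-D3(BJ)/def2-SVP, comes to -11.1 kcal/mol at B3LYP-D3(BJ)/def2-SVP, -6.9 kcal/mol at B3LYP-D3(BJ)/def2-TZVP, -8.8 kcal/mol at PBE0-D3(BJ)/def2-TZVP, -8.8 kcal/mol at ωB97X-D/def2-SVP and -6.4 kcal/mol at ωB97M-V/def2-TZVP.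

How does each of these stand against the geometry's own level? With the functional kept, going from B3LYP-D3(BJ)/def2-SVP to B3LYP-D3(BJ)/def2-TZVP//B3LYP-D3(BJ)/def2-SVP, in electronic energy in the gas phase, raises the barrier, counted from the separated molecules, by 4.2 kcal/mol. With another functional as well, going from B3LYP-D3(BJ)/def2-SVP to PBE0-D3(BJ)/def2-TZVP//B3LYP-D3(BJ)/def2-SVP, in electronic energy in the gas phase, raises the barrier, counted from the separated molecules, by 2.3 kcal/mol. With the basis kept, going from B3LYP-D3(BJ)/def2-SVP to ωB97X-D/def2-SVP//B3LYP-D3(BJ)/def2-SVP, in electronic energy in the gas phase, raises the barrier, counted from the separated molecules, by 2.3 kcal/mol.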